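`FC(F)(F)[C:1](/[CH:5]=[CH:6]\[CH:2]=[CH2:9])=[CH2:3]>>FC(F)(F)[C:1]1=[CH:5][CH:6]=[CH:2][CH2:9][CH2:3]1`

`C[C:1](/[CH:5]=[CH:6]\[CH:2]=[CH2:9])=[CH2:3]>>C[C:1]1=[CH:5][CH:6]=[CH:2][CH2:9][CH2:3]1`

As drawn, from left to right, either reaction is a 6 pi electrocyclic ring closure.

In the trifluoromethyl member and the methyl member alike, the reacting part is an open chain of six carbon atoms, running C3, C1, C5, C6, C2, C9, in which three double bonds alternate with two single bonds. Each molecule is thus a conjugated triene with C3 and C9 as its methylene ends, and C1 and C2 are drawn cis across the central double bond. As drawn, one bond forms, C9-C3, joining the two ends, and no bond breaks. C1-C3 drops to a single bond, C6-C5 drops to a single bond and C9-C2 drops to a single bond; C2-C6 rises to a double bond and C5-C1 rises to a double bond. The one group that is changed stands on C1: a trifluoromethyl group in the trifluoromethyl member, a methyl group in the methyl member. C1 takes on no new neighbour; it is bonded to C3, an atom of the new bond, so the group sits next to a bond-forming atom. Each product is a cyclohexadiene, a ring of six carbon atoms with two double bonds and two adjacent methylene groups. There the group stands on C1, a ring atom of one double bond and the neighbour of the ring methylene C3.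

For either member a barrier is the height above the reactant at its lowest located minimum; both levels use one set of geometries, optimised at B3LYP-D3(BJ)/def2-SVP; gaps of 1.0 kcal/mol or less are left uncalled; the numbers compared are electronic energies in the gas phase.

At M06-2X/def2-TZVP the barrier is 25.9 kcal/mol for the trifluoromethyl member and 29.4 kcal/mol for the methyl member; the trifluoromethyl member's is the lower by 3.5 kcal/mol.

At ωB97M-V/def2-TZVP, the trifluoromethyl member has a barrier of 25.5 kcal/mol and the methyl member one of 29.0 kcal/mol: the two lie 3.5 kcal/mol apart, and the trifluoromethyl member has the lower barrier.

The trifluoromethyl member's barrier moves by -0.4 kcal/mol from M06-2X/def2-TZVP to ωB97M-V/def2-TZVP, the methyl member's by -0.4 kcal/mol: taken as the methyl member's barrier less the trifluoromethyl member's, the gap is +3.5 kcal/mol before the change and after, the same to the tenth.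

With 108 pairs of 88 reactions of this class counted, barriers move by 0.2 kcal/mol in the median, gaps by 0.3 kcal/mol, each taken without its sign; in eight of ten pairs the gap moves by 0.4 kcal/mol at most; where the gap is called at M06-2X/def2-TZVP, in 64 pairs, the order holds at ωB97M-V/def2-TZVP in 50, turns in none and is too close to call in 14; the count takes in this pair too.

As for a further pair of this class, the gap at ωB97M-V/def2-TZVP is estimated as the gap at M06-2X/def2-TZVP, plus or minus 0.4 kcal/mol in eight cases of ten; a barrier by itself moves by 0.2 kcal/mol in the median, no further than a gap (0.3 kcal/mol); none of these numbers says how accurate either level is.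

Here the gap moves by 0.0 kcal/mol, which is within the allowance of 0.4 kcal/mol; the order of the two holds, with the trifluoromethyl member the lower at M06-2X/def2-TZVP as at ωB97M-V/def2-TZVP.

How often such an estimate holds was counted on some computed cases of the class; for further cases it may hold less often.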